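`CC(C)O[c:3]1[n:11][n:7][cH:6][n:5][n:4]1.CO[C:10]#[CH:1]`

The six-membered ring holds four nitrogens and two carbons. C3 carries the isopropoxy group, with N4 and N11 on either side of it. C6 carries a hydrogen, with N5 and N7 on either side of it. On the alkyne, C10 carries the methoxy group and C1 carries a hydrogen. The drawing shows how the two molecules meet: `CC(C)O[c:3]1[n:11][n:7][cH:6][n:5][n:4]1.CO[C:10]#[CH:1]>>CO[C:10]1=[CH:1][C@@:3]2(OC(C)C)[N:11]=[N:7][C@@H:6]1[N:5]=[N:4]2`

The step drawn here, read from left to right, is a Diels-Alder reaction of an azine with an alkyne. Two bonds form, C3-C1 and C6-C10, so the hydrogen-bearing end of the alkyne goes to the carbon with the isopropoxy group, and the methoxy-bearing end goes to the ring carbon with the hydrogen. In the product, C3 and C6 are linked by three bridges: one through N4 and N5, one through N11 and N7, and one through C1 and C10. Each bridge is drawn with a double bond, at N4-N5, N11-N7 and C1-C10.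

The saddle point and the minima on both sides were optimised at B3LYP-D3(BJ)/def2-SVP. Three other levels are single points on those same structures. How high is the barrier to this bicyclic product? And how far does that number differ from one level to the next?

Unless something else is named, barriers are counted from the separated molecules and given in electronic energy, in the gas phase, at B3LYP-D3(BJ)/def2-SVP. Take the shifts ahead of the barriers. For the first single point, with B3LYP-D3(BJ)/def2-SVP as the reference, B3LYP/6-31G(d)//B3LYP-D3(BJ)/def2-SVP gives a barrier, counted from the separated molecules, that is 6.1 kcal/mol higher, in electronic energy in the gas phase. For the second, with B3LYP-D3(BJ)/def2-SVP as the reference, M06-2X/6-311+G(d,p)//B3LYP-D3(BJ)/def2-SVP gives a barrier, counted from the separated molecules, that is 1.9 kcal/mol higher, in electronic energy in the gas phase. For the third, with B3LYP-D3(BJ)/def2-SVP as the reference, ωB97X-D/6-311+G(d,p)//B3LYP-D3(BJ)/def2-SVP gives a barrier, counted from the separated molecules, that is 5.0 kcal/mol higher, in electronic energy in the gas phase.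

Now the barriers themselves, in the same sequence, with the reference at the head. The optimised structures have a 14.6 kcal/mol barrier above the separated molecules, in electronic energy at B3LYP-D3(BJ)/def2-SVP in the gas phase. The first single point comes to a 20.7 kcal/mol barrier above the separated molecules, in electronic energy at B3LYP/6-31G(d)//B3LYP-D3(BJ)/def2-SVP in the gas phase. The second comes to a 16.5 kcal/mol barrier above the separated molecules, in electronic energy at M06-2X/6-311+G(d,p)//B3LYP-D3(BJ)/def2-SVP in the gas phase. The third comes to a 19.6 kcal/mol barrier above the separated molecules, in electronic energy at ωB97X-D/6-311+G(d,p)//B3LYP-D3(BJ)/def2-SVP in the gas phase.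

What about the far end of the path, the bridged product set against the two starting molecules? The reference has a reaction energy of -43.4 kcal/mol between the separate, relaxed molecules of the two sides, in electronic energy at B3LYP-D3(BJ)/def2-SVP in the gas phase. The first single point has a reaction energy of -38.6 kcal/mol between the separate, relaxed molecules of the two sides, in electronic energy at B3LYP/6-31G(d)//B3LYP-D3(BJ)/def2-SVP in the gas phase. The second has a reaction energy of -43.5 kcal/mol between the separate, relaxed molecules of the two sides, in electronic energy at M06-2X/6-311+G(d,p)//B3LYP-D3(BJ)/def2-SVP in the gas phase. The third has a reaction energy of -43.5 kcal/mol between the separate, relaxed molecules of the two sides, in electronic energy at ωB97X-D/6-311+G(d,p)//B3LYP-D3(BJ)/def2-SVP in the gas phase.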